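`O=[N+]([O-])/[CH:2]=[CH:6]/[CH:9]=[CH2:5].O=C(C(F)(F)F)[CH:4]=[CH2:1]`

Student: When I read a barrier for this cycloaddition, how far does the number depend on the level at which it is quoted?

Tutor: Let us begin with the bonds, and come to the numbers when we need them. Two new bonds are to be made, C5-C1 forms and C2-C4 forms, and nothing is broken outright. The diene is `O=[N+]([O-])/[CH:2]=[CH:6]/[CH:9]=[CH2:5]`. It carries the nitro group on C2, and its carbon chain runs from C2 through C6 and C9 to the methylene end C5. The other molecule is `O=C(C(F)(F)F)[CH:4]=[CH2:1]`, where C4 bears the trifluoroacetyl group and C1 is the methylene end. Within the diene, C5-C9 drops to a single bond and C6-C2 drops to a single bond, while C9-C6 rises to a double bond. In the alkene, C1-C4 drops to a single bond. The product `O=C(C(F)(F)F)[C@@H:4]1[C@H:2]([N+](=O)[O-])[CH:6]=[CH:9][CH2:5][CH2:1]1` is a cyclohexene in which the carbon with the nitro group, C2, stands next to the carbon with the ketone, C4.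

At the saddle point the reacting atoms form a ring of six atoms. The diene is s-cis there, and the approach is endo.

Now, what does it mean to ask for the barrier of this step? The saddle point, the two reactants and the product were each optimised once, at one level, and every further level was then applied as a single point to those same structures. Before any energy, the convention: the level is B3LYP-D3(BJ)/def2-SVP in the gas phase and the energies are given in electronic energy, unless something else is named; a barrier is counted from the separated molecules.

How high is the climb at the level that found the structures? The answer is a barrier in electronic energy above the separated molecules at B3LYP-D3(BJ)/def2-SVP in the gas phase that comes to 6.5 kcal/mol.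

What do the other levels make of the same structures? I take them by name, one after another. The next one yields a barrier in electronic energy above the separated molecules at B3LYP/def2-SVP//B3LYP-D3(BJ)/def2-SVP in the gas phase that comes to 17.4 kcal/mol. After that we have a barrier in electronic energy above the separated molecules at B3LYP/6-31G(d)//B3LYP-D3(BJ)/def2-SVP in the gas phase that comes to 17.1 kcal/mol. The remaining one delivers a barrier in electronic energy above the separated molecules at M06-2X/6-311+G(d,p)//B3LYP-D3(BJ)/def2-SVP in the gas phase that comes to 11.3 kcal/mol.

And what does each say of the reaction energy? At the level of the optimisation the calculation finds a reaction energy of -45.4 kcal/mol in electronic energy between the separate, relaxed molecules of the two sides at B3LYP-D3(BJ)/def2-SVP in the gas phase. Then comes a reaction energy of -35.5 kcal/mol in electronic energy between the separate, relaxed molecules of the two sides at B3LYP/def2-SVP//B3LYP-D3(BJ)/def2-SVP in the gas phase. Beside it stands a reaction energy of -34.3 kcal/mol in electronic energy between the separate, relaxed molecules of the two sides at B3LYP/6-31G(d)//B3LYP-D3(BJ)/def2-SVP in the gas phase. The list closes with a reaction energy of -47.0 kcal/mol in electronic energy between the separate, relaxed molecules of the two sides at M06-2X/6-311+G(d,p)//B3LYP-D3(BJ)/def2-SVP in the gas phase.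

That brings us to your question proper, the distance of each barrier from the one at the level of the optimisation, in the same order as above. Set against B3LYP-D3(BJ)/def2-SVP, B3LYP/def2-SVP//B3LYP-D3(BJ)/def2-SVP raises the barrier, counted from the separated molecules, by 10.9 kcal/mol, both in electronic energy in the gas phase. Set against B3LYP-D3(BJ)/def2-SVP, B3LYP/6-31G(d)//B3LYP-D3(BJ)/def2-SVP raises the barrier, counted from the separated molecules, by 10.7 kcal/mol, both in electronic energy in the gas phase. Set against B3LYP-D3(BJ)/def2-SVP, M06-2X/6-311+G(d,p)//B3LYP-D3(BJ)/def2-SVP raises the barrier, counted from the separated molecules, by 4.9 kcal/mol, both in electronic energy in the gas phase.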